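`[H]/N=[C:5](C#N)\[CH:6]=[N:1]\C=C`

Two bonds carry this rearrangement: C5-N1 forms and C5-C6 breaks. The starting material is `[H]/N=[C:5](C#N)\[CH:6]=[N:1]\C=C`. In it C5 is the imine carbon that bears the cyano group, C6 is the neighbouring carbon with one hydrogen, and N1 is the nitrogen double-bonded to C6 and carrying the vinyl group. The chain therefore runs C5, C6, N1. The product is `[H]/N=[C:5](C#N)\[N+:1](C=C)=[C-:6]\[H]`. There C5 sits on N1, so the chain now runs C5, N1, C6. N1 is drawn with a positive formal charge and holds three carbon neighbours: C5, the vinyl carbon and C6. C6 is left at the end of the chain with its hydrogen and a negative formal charge. The whole imine carbon, with its cyano group and its own nitrogen, moves from one atom to the atom next door.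

What does a shift like this cost? Where on the way does the top of the hill lie? How do the distances from C5 to N1 and from C5 to C6 stand at the top?

Some conventions are needed to read what comes next. For the energies, the level is B3LYP-D3(BJ)/def2-SVP in the gas phase and the energies are given in electronic energy, unless something else is named; a barrier is counted from the minimum at the reactant end of the path. For the bonds, by bond order is meant the Wiberg bond order in the IAO basis.

The thing to watch at any point is C5 and its two possible partners, the one it is still tied to and the one it is reaching for. Take a point in the opening part of the stretch and look at both distances: at 25% of the stretch of the path in which the bonds change the electronic energy at B3LYP-D3(BJ)/def2-SVP in the gas phase is 39.0 kcal/mol above the minimum at the reactant end of the path, with C5-N1 at 2.12 Å (bond order 0.08), C5-C6 at 1.51 Å (0.95).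

The next place to look is the top of the path. As for its position, the transition state comes at 73% of the stretch of the path in which the bonds change. The three atoms C5, C6 and N1 are again the ones to inspect, with the same two distances and bond orders, and the calculation finds that at 73% of the stretch of the path in which the bonds change the electronic energy at B3LYP-D3(BJ)/def2-SVP in the gas phase is 76.4 kcal/mol above the minimum at the reactant end of the path, with C5-N1 at 1.53 Å (bond order 0.73), C5-C6 at 1.74 Å (0.55). On the two bonds at that spot, at the transition state, C5-C6 is less advanced than C5-N1. On the course of the whole event, along the path the bonds change in one stage. Judged by how far the bond changes have come, the transition state is late.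

That leaves the height of the hill, the number a chemist planning to use this shift asks for. The path's own top corresponds to a barrier of 76.4 kcal/mol in electronic energy above the minimum at the reactant end of the path at B3LYP-D3(BJ)/def2-SVP in the gas phase. A second energy evaluation on the same geometries returns a barrier of 75.3 kcal/mol in electronic energy above the minimum at the reactant end of the path at ωB97M-V/def2-TZVP//B3LYP-D3(BJ)/def2-SVP in the gas phase.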